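How high is the barrier for `C=C/[N:2]=[CH:7]\[C:9](N)=O>>[H]/[C-:7]=[N+:2](/C=C)[C:9](N)=O`, and how much of that number depends on the level of theory?

Two bonds change here: C9-N2 forms and C9-C7 breaks. Read the structures side by side. In the reactant the amide carbon C9 is attached to C7, and in the product it is attached to N2, so the amide group shifts by one atom across the carbon-nitrogen double bond. That double bond is drawn on both sides. The vinyl group stays on N2 and the hydrogen stays on C7. The product carries a formal plus charge on N2 and a formal minus charge on C7.

A barrier is always a barrier at some level. Here the saddle point and the minima on both sides were optimised at B3LYP-D3(BJ)/def2-SVP, and M06-2X/def2-TZVP and ωB97M-V/def2-TZVP are single points on those geometries. That leaves two questions open. What does going from the geometry's own level to each of the others do to the barrier? And how high is the barrier at each level?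

What follows is electronic energy at B3LYP-D3(BJ)/def2-SVP in the gas phase wherever nothing else is named, with each barrier counted from the minimum at the reactant end of the path.

Take the shifts before the barriers. In the calculation, set against B3LYP-D3(BJ)/def2-SVP, M06-2X/def2-TZVP//B3LYP-D3(BJ)/def2-SVP lowers the barrier, counted from the minimum at the reactant end of the path, by 2.6 kcal/mol, both in electronic energy in the gas phase. Turning to the other single-point level, set against B3LYP-D3(BJ)/def2-SVP, ωB97M-V/def2-TZVP//B3LYP-D3(BJ)/def2-SVP lowers the barrier, counted from the minimum at the reactant end of the path, by 4.4 kcal/mol, both in electronic energy in the gas phase.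

Now the barriers themselves. As computed, on the geometries optimised at B3LYP-D3(BJ)/def2-SVP, the saddle point's and those of the minima on both sides, the barrier in electronic energy above the minimum at the reactant end of the path in the gas phase comes to 96.4 kcal/mol at B3LYP-D3(BJ)/def2-SVP, 93.8 kcal/mol at M06-2X/def2-TZVP and 92.0 kcal/mol at ωB97M-V/def2-TZVP.

What about the two ends of the path, the product minimum set against the reactant minimum? The calculation arrives at a reaction energy in electronic energy between the minima at the two ends of the path at B3LYP-D3(BJ)/def2-SVP in the gas phase that comes to 41.3 kcal/mol. Next comes a reaction energy in electronic energy between the minima at the two ends of the path at M06-2X/def2-TZVP//B3LYP-D3(BJ)/def2-SVP in the gas phase that comes to 38.2 kcal/mol. The remaining value is a reaction energy in electronic energy between the minima at the two ends of the path at ωB97M-V/def2-TZVP//B3LYP-D3(BJ)/def2-SVP in the gas phase that comes to 37.4 kcal/mol.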